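Begin at the reactant end of the path, before any bond has started to change. What do you have there? Two partners: `O=[C:9]=[CH:2]Cl` and `Clc1ccccc1[CH:5]=[O:6]`. Now look across to the other end of the step, where you find `O=[C:9]1[C@@H:2](Cl)[C@@H:5](c2ccccc2Cl)[O:6]1`. As drawn, from left to right, this step is a [2+2] cycloaddition of a ketene with a carbonyl compound to a beta-lactone.

Take the ketene. Its chain runs from an unlabelled oxygen to C9 and on to C2, with a double bond on each side of C9. And what does C2 carry? One hydrogen and one chlorine atom, so this ketene has a chlorine directly on a reacting carbon.

Now the aldehyde. C5 is double-bonded to O6, and it carries one hydrogen and a benzene ring. That ring holds a chlorine of its own, on the ring carbon next to the one bound to C5. O6 carries nothing else.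

Which bonds have to change? Compare the two ends and you can read them off. C2-C5 forms: that is a new carbon-carbon bond between the chlorine-bearing carbon of the ketene and the aldehyde carbon. C9-O6 forms as well: that is a new carbon-oxygen bond between the central carbon of the ketene and the aldehyde oxygen. C2-C9 drops to a single bond. C5-O6 drops to a single bond. Does any bond break outright? None does: every atom of both partners ends up in the one product.

Now walk round the connections: C2 to C5, C5 to O6, O6 to C9 and C9 to C2, so a ring closes. How large is the ring in the product? Count it and you get four atoms, three carbons and one oxygen.

What does each ring atom bear in the product? C9 keeps its unlabelled oxygen as a carbonyl group. C2 bears its hydrogen and its chlorine. C5 bears its hydrogen and the chlorinated benzene ring. O6 bears no substituent. The chlorine on C2 and the benzene ring on C5 therefore stand on neighbouring ring atoms, and the drawing gives both C2 and C5 a defined configuration.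

How far a bond has come means the share that it has made of its change in Wiberg bond order between the path's two ends; energies are electronic, at B3LYP-D3(BJ)/def2-SVP, in the gas phase, counted from the complex of the two partners. The barrier comes to 18.0 kcal/mol, the reaction energy to -28.9 kcal/mol. At the saddle point C2-C5 measures 2.47 Å (bond order 0.20) and C9-O6 measures 1.72 Å (bond order 0.48). 34%: so far, on the mean, the two forming bonds have come at the saddle point; over 342 steps of the class, computed alike, the median is 34%, and the middle eight tenths run from 29% to 41%: this step lies inside that span. These steps split at their median reaction energy, -30.7 kcal/mol: the more downhill half has its saddle points at a median of 32%, the other half at 36%: 4 points apart, the more downhill half the less far along, but step by step the tie is weak (a correlation of +0.33 between reaction energy and progress; under +0.50): in this class the two halves do not part clearly; this step is of the less downhill half. Three classes, computed alike and ordered by their median reaction energies, each with that median and, behind it, the median of how far the bonds have come at its saddle points: 233 steps of the kind a 1,3-dipolar cycloaddition of a diazo compound to an alkyne: -44.0 kcal/mol, 27%; this step's own class, 342 steps: -30.7 kcal/mol, 34%; 143 steps of the kind a [2+2] cycloreversion of a beta-lactone to a ketene and a carbonyl compound: +25.4 kcal/mol, 62%. In this step's class the bonds have come within 7 points of the class's median in eight of ten or more of the steps: so much to allow for on a next step of the class.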